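The drawing `CCC[C:6]#[N+:5][S-:8].c1ccc([C:3]#[CH:1])nc1>>CCC[c:6]1[n:5][s:8][c:3](-c2ccccn2)[cH:1]1` places a propyl group on C6 and, on C3, a pyridine ring joined through the ring carbon next to its nitrogen. C1 bears a single hydrogen, and N5 and S8 bear no group. One reactant is built around a chain of three atoms: C6 is triple-bonded to N5, which carries a formal positive charge, and N5 is bonded to S8, which carries a formal negative charge. The other reactant is a pyridine with a carbon-carbon triple bond, C3 to C1, on its ring, and C1 is the terminal carbon of that triple bond. The two molecules join at both ends of the chain: C6-C1 forms between the propyl-bearing carbon and the hydrogen-bearing carbon of the triple bond, and S8-C3 forms between the sulfur and the carbon that bears the pyridine ring. The new ring of the product has five members. C6-N5 and C1-C3, triple as drawn in the reactants, stand in it as ring bonds.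

The numbers of 39 reactions of our own computing, each, as drawn, a 1,3-dipolar cycloaddition of a nitrile sulfide to an alkyne, stand together on a card (a summary in numbers, counted over reactions of one class) of this reaction's class; all of them pair a nitrile sulfide with a terminal alkyne; for each the path counted is the one that bonds the substituted carbon of the alkyne to the sulfur end of the dipole. The card's reactions differ from one another in the group on the nitrile sulfide's carbon and the group on the triple bond; in all else that is drawn they are alike. All energies here are electronic, at ωB97M-V/def2-TZVP//B3LYP-D3(BJ)/def2-SVP in the gas phase, and a barrier is measured from the separated molecules. The card's barriers have a median of 11.0 kcal/mol; eight of ten lie between 9.1 kcal/mol and 11.8 kcal/mol. As an estimate for a member left out, the median of the others has a mean absolute error of 1.0 kcal/mol; for 90% of the members it lies within two kcal/mol. Without this reaction in the count the card's median, its estimate, is 11.1 kcal/mol. This reaction's calculated barrier is 10.1 kcal/mol. The range of eight in ten of the card's barriers has this one inside it. The estimate stands 1.0 kcal/mol too high, which is about as large as the 1.0 kcal/mol that the card errs by on the mean. At the saddle point, C6-C1 spans 2.22 Å to 2.34 Å over the card's middle eight tenths, is estimated at 2.25 Å and calculated at 2.48 Å; S8-C3 spans 2.74 Å to 3.02 Å over the card's middle eight tenths, is estimated at 2.88 Å and calculated at 2.67 Å.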